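Study notes on this step: `N#CC[C:4]#[N+:1][S-:8].C/[N:2]=[CH:7]/CC(F)F>>C[N:2]1[S:8][N:1]=[C:4](CC#N)[C@H:7]1CC(F)F`. Bonds to make: C4-C7 and S8-N2. Nothing in the drawing breaks outright. C7-N2 drops to a single bond, and C4-N1 is drawn triple on the left and double on the right. In the left-hand molecule, N1 carries the formal plus charge, S8 carries the formal minus, and C4 holds the cyanomethyl group. In its partner, N2 holds a methyl group, and C7 holds a hydrogen and the difluoroethyl group. C4 ends up on C7 and S8 on N2, so a ring closes. The product is a five-membered ring of one sulfur, two nitrogens and two carbons, with C7 as a stereocentre. As drawn, from left to right, this step is a 1,3-dipolar cycloaddition of a nitrile sulfide to an imine. This way round is computed here as a rival to the other one; whether partners of these two kinds take it in an experiment is not said here.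

Setup to remember: the saddle point and the minima on both sides were optimised at B3LYP-D3(BJ)/def2-SVP in the gas phase. The levels B3LYP/def2-SVP and B3LYP/6-31G(d) are single points on those geometries. Open questions: how high is the barrier to making these two bonds at the geometry's own level, and how far apart do the numbers stand from one level to the next? Does the reaction energy differ from level to level as well? I take one change at a time, the dispersion term and then the basis set. Convention for everything below: barriers are counted from the separated molecules; unless something else is named they are given in electronic energy, in the gas phase, at B3LYP-D3(BJ)/def2-SVP.

Shifts come before the barriers themselves. Start with the dispersion term: at B3LYP-D3(BJ)/def2-SVP, in electronic energy, the D3(BJ) dispersion term lowers the barrier, counted from the separated molecules, by 10.9 kcal/mol. Now the other basis set: going from B3LYP-D3(BJ)/def2-SVP to B3LYP/6-31G(d)//B3LYP-D3(BJ)/def2-SVP, in electronic energy in the gas phase, raises the barrier, counted from the separated molecules, by 11.3 kcal/mol (this shift includes the effect of dropping the dispersion correction).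

Now the barriers, in the same order. The geometry's own level comes with a 5.6 kcal/mol barrier in electronic energy above the separated molecules at B3LYP-D3(BJ)/def2-SVP in the gas phase. Next in my notes stands a 16.5 kcal/mol barrier in electronic energy above the separated molecules at B3LYP/def2-SVP//B3LYP-D3(BJ)/def2-SVP in the gas phase. The other basis set comes with a 16.9 kcal/mol barrier in electronic energy above the separated molecules at B3LYP/6-31G(d)//B3LYP-D3(BJ)/def2-SVP in the gas phase.

Now the two ends of the path, from the separated molecules to the ring. The calculation gives a reaction energy in electronic energy between the separate, relaxed molecules of the two sides at B3LYP-D3(BJ)/def2-SVP in the gas phase that comes to -36.0 kcal/mol. Next comes a reaction energy in electronic energy between the separate, relaxed molecules of the two sides at B3LYP/def2-SVP//B3LYP-D3(BJ)/def2-SVP in the gas phase that comes to -25.8 kcal/mol. The remaining entry is a reaction energy in electronic energy between the separate, relaxed molecules of the two sides at B3LYP/6-31G(d)//B3LYP-D3(BJ)/def2-SVP in the gas phase that comes to -26.1 kcal/mol. Outside that comparison, ωB97M-V/def2-TZVP, which benchmarks usually find more accurate, gives this step a barrier of 11.7 kcal/mol and a reaction energy of -45.1 kcal/mol on the same geometries.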